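Student: How close can somebody come to this acyl shift from the drawn structures alone, and where does such an estimate go astray?

Tutor: Begin with what the forecaster could see, and what not. It had the reactant `C=[C:3]=[C:4](C(N)=O)[NH:1][C:2](=O)O`, the product `[H]/[N:1]=[C:4](\C(N)=O)[C:3](=C)[C:2](=O)O`, the list of bonds that change, and the method and medium. It saw no number of the calculation.

Read the drawings yourself. In the reactant the carboxyl carbon C2 is bonded to N1, N1 is bonded to C4, and C4 is doubly bonded to C3, the middle carbon of the allene. In the product C2 sits on C3. So C2-C3 forms and C2-N1 breaks. C4-N1 rises to a double bond and C4-C3 drops to a single bond. The four atoms N1, C4, C3 and C2 make up a ring of four at the transition state. The primary amide group stays on C4 and the terminal methylene group stays on C3.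

Now the reasoning of the forecast. The forecaster reasoned that a shift over four centres is costly, because the migrating carbon would have to hold on to both partners at once in a small ring. It thought that the nitrogen would be a poor leaving group as long as its lone pair is tied into the carbonyl group. The forecaster argued that two things should soften this. It reasoned that the migrating carbon is trigonal, so that its empty orbital could take up electron density from the allene while its bond to nitrogen loosens. The forecaster thought that bending the middle allene carbon would make it a willing partner, and it thought that the amide group on C4 would steady the growing imine. The forecaster pictured the product as strongly stabilised and concluded that the transition state should not be late, so that central was its guess. It expected the forming bond to be somewhat longer than the partly broken one.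

Next, the geometry of the saddle point. The calculation gives C2-C3 at 2.00 Å and C2-N1 at 1.56 Å at the transition state. A word on terms comes next: bond orders are Wiberg bond orders in the IAO basis and charges are IAO charges, at B3LYP-D3(BJ)/def2-SVP on the data set's geometries. On how far each of the two bonds has come: C2-C3 has made 46% of its change in bond order at the transition state, and C2-N1 has made 30% of its change in bond order. C2-C3 is further along than C2-N1 at the transition state. The other two ring bonds show a bond order of 1.44 for C4-N1 at the transition state and a bond order of 1.34 for C4-C3. For the pair as a whole, on average the two forming and breaking bonds stand at 38% of their change in bond order.

The question of height comes now, and it needs a convention: barriers are counted from the reactant as the data set optimised it on its own; unless something else is named they are given in electronic energy, in the gas phase, at B3LYP-D3/TZVP. The RGD1 data set reports no path followed from this saddle point at a DFT level; it assigned the saddle point to this reaction with a trained classifier; the energies, at B3LYP-D3/TZVP, are the set's own, and the bond orders and charges are ours, at B3LYP-D3(BJ)/def2-SVP on the set's geometries. For the forward direction the calculation gives a 63.4 kcal/mol barrier in electronic energy at B3LYP-D3/TZVP in the gas phase (above the reactant as the data set optimised it on its own). Between the two sides it gives a reaction energy of -5.3 kcal/mol in electronic energy at B3LYP-D3/TZVP in the gas phase (between the molecules of the two sides, each as the data set optimised it on its own). For the way back it gives a reverse barrier in electronic energy at B3LYP-D3/TZVP in the gas phase (above the product as the data set optimised it on its own) that comes to 68.7 kcal/mol.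

Finally the verdicts, item by item. On the new carbon-carbon bond: the blind forecast of 2.05 Å for C2-C3 at the transition state was 0.05 Å too long, which counts as a hit. On the bond to nitrogen: the forecast of 1.85 Å for C2-N1 was 0.29 Å too long. On the position of the transition state: the blind forecast that the transition state would be central does not hold: the transition state is early. On the barrier: the blind forecast of 33.0 kcal/mol for the barrier in electronic energy at B3LYP-D3/TZVP in the gas phase (above the reactant as the data set optimised it on its own) was 30.4 kcal/mol too low.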